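`C[C:6]#[N+:9][S-:7].C[C:1](C)=[CH:3]c1ccoc1>>C[C:6]1=[N:9][S:7][C:1](C)(C)[C@H:3]1c1ccoc1`

`[CH:6]#[N+:9][S-:7].C[C:1](C)=[CH:3]c1ccoc1>>C[C:1]1(C)[S:7][N:9]=[CH:6][C@@H:3]1c1ccoc1`

Read from left to right, both reactions drawn here are of one class: each is a 1,3-dipolar cycloaddition of a nitrile sulfide to an alkene.

The single change between the two structures lies on C6, the carbon end of the nitrile sulfide: the methyl member carries a methyl group there, the hydrogen member a hydrogen atom. In both members the nitrile sulfide is a chain of C6, N9 and S7, with a triple bond between C6 and N9, a formal positive charge on N9 and a formal negative charge on S7. The alkene is the same molecule in both. Its C1 bears two methyl groups, and its C3 bears one hydrogen atom and a furan ring, attached through a ring carbon that is not adjacent to the ring oxygen. Two bonds form in each reaction, C6-C3 and S7-C1, and no bond is drawn as breaking. C3-C1 drops to a single bond, and C6-N9 becomes a double bond. The varied group stands directly on a reacting atom: C6 gains the bond to C3. Each product is a neutral five-membered ring of C6, N9, S7, C1 and C3, in which S7 is bonded to N9 and C1, and the furan ring stays on C3.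

One set of geometries, from the gas phase, serves both media; for either member a barrier is the height above the separated molecules; the barriers are given in electronic energy, all of them at B3LYP-D3(BJ)/def2-SVP; no lower barrier is named where the two lie within 1.0 kcal/mol.

In the gas phase the barrier is 6.6 kcal/mol for the methyl member and 6.8 kcal/mol for the hydrogen member; at 0.2 kcal/mol apart the two are too close to call.

The barriers in a conductor-like polarizable continuum model of acetonitrile are 10.8 kcal/mol for the methyl member and 9.4 kcal/mol for the hydrogen member; between the two lies a gap of 1.4 kcal/mol, the hydrogen member being the lower.

From the gas phase to the conductor-like model of acetonitrile the methyl member's barrier moves by +4.2 kcal/mol and the hydrogen member's by +2.6 kcal/mol: the gap (the hydrogen member's barrier less the methyl member's) goes from +0.2 kcal/mol to -1.4 kcal/mol and so moves by 1.6 kcal/mol.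

Taking the counted pairs of the class together, 522 pairs of 364 reactions, 2.9 kcal/mol is the median size of a barrier's move and 0.6 kcal/mol that of a gap's; eight of ten gaps move by 1.2 kcal/mol or less; 284 of the pairs have a gap that is called in the gas phase: in the conductor-like model of acetonitrile the order is kept in 235 of these, turned round in 1 and too close to call in 48; this pair is one of those counted.

With a further pair of the class in view, the estimate of the gap in the conductor-like model of acetonitrile is the gap in the gas phase, to within 1.2 kcal/mol in eight cases of ten; a barrier by itself moves by 2.9 kcal/mol in the median, at least twice as far as a gap (0.6 kcal/mol); these numbers are on the change of medium alone, not on how true the continuum model is.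

Worked on this pair: a move of 1.6 kcal/mol, beyond the allowance of 1.2 kcal/mol; in the gas phase the two are too close to call; in the conductor-like model of acetonitrile the hydrogen member has the lower barrier.

How often such an estimate holds was counted on some computed cases of the class; for further cases it may hold less often.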